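`N#CCC[C:3]([CH2:4]CC#N)=[O+:2][O-:8]`

Two identical arms sit on C3, each a two-carbon chain ending in a cyano group. C3 is also double-bonded to O2, which carries a formal positive charge, and O2 is joined to the end oxygen O8, which carries a formal negative charge. C4 is the methylene carbon of one arm, right next to C3; it holds H4 and one further hydrogen, and its remaining bond goes to a second methylene carbon that bears the cyano group. The reaction as drawn is `N#CCC[C:3]([CH2:4]CC#N)=[O+:2][O-:8]>>N#CCC/[C:3](=[CH:4]/CC#N)[O:2][OH:8]`. The step drawn here, read from left to right, is a 1,4-shift of a hydrogen from the syn alkyl group of a carbonyl oxide to its end oxygen. The H4-C4 bond breaks and the H4-O8 bond forms, so H4 passes from carbon to oxygen. In the same step C4-C3 rises to a double bond and C3-O2 drops to a single bond. The product is a vinyl hydroperoxide with both formal charges gone: O8 now bears the former H4, C4 bears one hydrogen and a cyanomethyl group, and C3 bears O2 and the other arm. Gas phase, electronic energies, barriers from the reactant at its lowest located minimum; the geometries come from B3LYP-D3(BJ)/def2-SVP. The barrier of this step: 18.8 kcal/mol at B3LYP-D3(BJ)/def2-SVP; 18.4 kcal/mol at ωB97M-V/def2-TZVP; the move, -0.4 kcal/mol. The median move among 63 steps of its class computed alike is 0.0 kcal/mol; the middle eight tenths reach from -0.9 kcal/mol to +0.8 kcal/mol: this step lies inside that span. A small median move, 0.0 kcal/mol: the allowance is what to mind; the ωB97M-V/def2-TZVP barrier of a next step computed alike is estimated from its B3LYP-D3(BJ)/def2-SVP barrier by adding the class's median, and 0.9 kcal/mol is the allowance: of the steps counted, eight of ten or more bear that out. With nothing added this step's barriers at B3LYP-D3(BJ)/def2-SVP and at ωB97M-V/def2-TZVP lie 0.4 kcal/mol apart; the median puts the sum at 18.8 kcal/mol, a distance of 0.4 kcal/mol: within the allowance. The 63 steps counted include this step.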